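Which bonds have to be made and broken? The labels of the reaction answer that: `C1CNC[C@@H](NC(c2oc(c(Br)c2)-c2n(C)nc[c:9]2[Cl:6])=O)[C@@H]1c1ccc(cc1)Cl.c1ccc[c:7]([O-:2])c1>>c1c(ccc(c1)Cl)[C@H]1[C@@H](CNCC1)NC(=O)c1oc(c(c1)Br)-c1n(C)nc[c:9]1[O:2][c:7]1ccccc1.[Cl-:6]`. C9-O2 forms and C9-Cl6 breaks. The step is an attack of an anion at an aromatic carbon that carries a halogen. The substrate holds a five-membered ring with two adjacent nitrogens, one of them methylated, and that ring bears the chlorine that leaves. The phenoxide carries the formal negative charge on O2; on the product side that charge sits on the chloride. What has to be known next? How high does the saddle point between these two sides stand, in which kind of energy, and counted from which zero? And what does the step deliver in energy?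

A sceptic asks for the terms of any number first: the measure is gas-phase electronic energy, from the isolated molecules, if nothing else is said. Both geometries and energies were computed with a neural network potential named OrbMol v2. On those terms the step has a 7.7 kcal/mol barrier above the separated molecules, in electronic energy. The path was followed from one initial conformer.

What becomes of that number when the kind of energy changes? The next kind to ask about is free energy, with its low modes treated after Grimme. In that treatment each vibration's entropy lies between that of a harmonic oscillator and that of a free rotor, the softer vibrations lying closer to the rotor, while zero-point energy and enthalpy stay harmonic. Here the step has a 22.0 kcal/mol barrier above the separate molecules, in free energy (Grimme's treatment of low modes, 298 K, 1 atm). Free energy instead of electronic energy lifts the barrier counted from the separated molecules by 14.3 kcal/mol.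

Does the zero matter as well? The two partners can also be taken as one bound pair. The step then has a 49.1 kcal/mol barrier above the partners' complex, in electronic energy. Counting from the complex of both partners instead of the isolated molecules puts 41.4 kcal/mol on the electronic barrier. The same saddle point also carries a 49.0 kcal/mol barrier above the complex of the two partners, in free energy.

One question remains: where does the step lead? The calculation gives a reaction energy that comes to -16.9 kcal/mol between the path's two minima, where the products stay together as one complex (a count from the complex of the reactants, not from the isolated molecules), in electronic energy. The potential imitates ωB97M-V/def2-TZVPD. The energy of the saddle point was lowered by three tenths of a kcal/mol, to match DFT on like steps. The drawing leaves out a hydrogen bond from a hydrogen on nitrogen of the substrate to O2, present at the start.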